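At the reactant end of the path stand two partners, and the drawn step joins them into one molecule: `CC/[CH:1]=[N+:3](/C)[O-:9].O=C1OC[CH:6]=[CH:7]1>>CC[C@H:1]1[N:3](C)[O:9][C@@H:6]2COC(=O)[C@H:7]12`. The step drawn here, read from left to right, is a 1,3-dipolar cycloaddition of a nitrone to an alkene. In the nitrone, C1 bears an ethyl group and one hydrogen and is doubly bonded to N3. N3 bears a methyl group and a formal positive charge, and its third neighbour, O9, bears a formal negative charge. The alkene is a ring of five atoms: the carbonyl carbon, the ring oxygen, a methylene carbon, C6 and C7. Its double bond joins C6 and C7; C7 stands next to the carbonyl carbon, and C6 next to the methylene carbon.

Two bonds form in the drawn step: C1-C7 and O9-C6. C1-N3 drops to a single bond, and so does C7-C6. N3-O9 is drawn as a single bond on both sides. The new bonds close a second ring of five atoms, made of C1, N3, O9, C6 and C7, which shares C6 and C7 with the old ring. N3 and O9 carry no formal charges in the drawn product. The ethyl group stays on C1 and the methyl group on N3.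

In what comes next, unless the sentence names something else, read every energy as electronic energy at B3LYP-D3(BJ)/def2-SVP in the gas phase and every barrier as measured from the complex of the two partners. Here the bond orders are of Wiberg's kind, in the IAO basis. What separates C1 from C7 and O9 from C6 on the way to the transition state? 51% of the way along the stretch of the path in which the bonds change, the electronic energy at B3LYP-D3(BJ)/def2-SVP in the gas phase lies 16.6 kcal/mol above the complex of the two partners; C1-C7 measures 2.25 Å (bond order 0.29), O9-C6 measures 2.04 Å (0.36). Where does the transition state lie? The transition state comes at 57% of the stretch of the path in which the bonds change. How high is the barrier? The calculation gives a barrier of 17.0 kcal/mol above the complex of the two partners, in electronic energy at B3LYP-D3(BJ)/def2-SVP in the gas phase, next to a barrier of 19.5 kcal/mol above the complex of the two partners, in electronic energy at ωB97M-V/def2-TZVP//B3LYP-D3(BJ)/def2-SVP in the gas phase. How far have the two forming bonds changed at that point? At the transition state the two forming bonds stand, on average, at 43% of their change in bond order; under 40% counts as early and over 60% as late, so it is central; the per cent of the stretch measures something else, the place on the way. In the optimised structure the transition state is endo: the rest of the alkene's ring, the ring that holds C7 and C6, points to the side of N3, the dipole's middle atom. The path has a single stage.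

The same four atoms, C1, C7, O9 and C6, are the ones to look at on the other side of the transition state. 99% of the way along the stretch of the path in which the bonds change, the electronic energy at B3LYP-D3(BJ)/def2-SVP in the gas phase lies 10.2 kcal/mol below the complex of the two partners; C1-C7 measures 1.66 Å (bond order 0.90), O9-C6 measures 1.51 Å (0.90). The point at 99% of that stretch is not the path's end: its energy stands 5.8 kcal/mol above the minimum at the product end of the path. The computed step has a -16.0 kcal/mol reaction energy between the minima at the two ends of the path, in electronic energy at B3LYP-D3(BJ)/def2-SVP in the gas phase.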